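What exactly changes between the two sides of this step, atom by atom?

Let us start with what sits on the reacting atoms in the drawing: `COC[C:2](COC)=[S+:9][O-:4].FC(F)(F)[C:5]#[CH:8]>>COC[C:2]1(COC)[S:9][O:4][C:5](C(F)(F)F)=[CH:8]1`. The left side has two molecules. In the first, `COC[C:2](COC)=[S+:9][O-:4]`, C2 bears two methoxymethyl groups, each attached through its methylene carbon, and a double bond to S9. S9 carries a formal positive charge and a single bond to O4, and O4 carries a formal negative charge. The second molecule, `[CH:8]#[C:5]C(F)(F)F`, is a small terminal alkyne: C5 bears the trifluoromethyl group, C8 is the end carbon with one hydrogen, and a triple bond joins the two. The right side has a single molecule, `COCC1(COC)C=C(C(F)(F)F)OS1`.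

The step drawn here, read from left to right, is a 1,3-dipolar cycloaddition of a sulfine (a thiocarbonyl oxide) to an alkyne.

The three-atom chain C2, S9, O4 has C2 and O4 as its two ends. C2-C8 forms, a new bond between the carbon with the two methoxymethyl groups and the carbon with the hydrogen. O4-C5 forms, a new bond between the oxygen and the carbon with the trifluoromethyl group. These two new bonds close a ring of five atoms, in the order C2, S9, O4, C5, C8. No bond breaks as drawn. C2-S9 drops to a single bond, and C8-C5 drops to a double bond. The formal charges on S9 and O4 are gone, and the product is drawn as a neutral molecule with no charge on any atom. C2 ends with four single bonds.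

Electronic energies in the gas phase are used throughout; a reaction energy is the difference between the separate, relaxed molecules of the two sides; both levels are run on one set of geometries, from B3LYP-D3(BJ)/def2-SVP.

For this step the calculation gives a reaction energy of -70.1 kcal/mol at B3LYP-D3(BJ)/def2-SVP and of -51.2 kcal/mol at B3LYP-D3(BJ)/def2-TZVP; the shift is +18.9 kcal/mol.

Within the class, over 679 counted steps, shifts run from +17.7 kcal/mol to +20.7 kcal/mol in eight cases of ten, with a median of +19.0 kcal/mol; this step is among those counted and lies inside that span.

On a further step of the class, the estimate of the reaction energy at B3LYP-D3(BJ)/def2-TZVP is the value at B3LYP-D3(BJ)/def2-SVP plus 19.0 kcal/mol; 1.7 kcal/mol is the margin, as far as that span reaches from the median; the margin tells how well the one level can stand in for the other in this class, not how accurate either is.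

Applied to this step, the rule turns -70.1 kcal/mol into -51.1 kcal/mol (plus 19.0 kcal/mol); the value computed at B3LYP-D3(BJ)/def2-TZVP is -51.2 kcal/mol; the two values lie 0.1 kcal/mol apart, inside the margin.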